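Study notes, methyl onto the nitro-bearing ring. What the forecaster could see was the drawing and which bonds change; what it could not see was any number from the calculation. The drawing: `c1c2c(ccc1-[c:1]1[cH:4][cH:5]c([N+]([O-])=O)s1)NC(=O)C2(C)C.[CH3:3]>>c1c(ccc2NC(=O)C(C)(c12)C)[C:1]1[C@H:4]([CH:5]=C(S1)[N+](=O)[O-])[CH3:3]`. As drawn, the step is an attack of a small carbon radical on a ring carbon of a five-membered aromatic ring.

Reading the structures: the five-membered ring holds one sulfur and four carbons. C1 is bonded to sulfur and carries the fused lactam aryl group. C4 bears a hydrogen and lies between C1 and C5 in the ring. C5 is bonded to the ring carbon that carries the nitro group, and that carbon is bonded to sulfur on the other side. C3 is the methyl carbon with the unpaired electron. In the product C3 is bonded to C4, C4 carries both hydrogen and methyl, and C1 is the radical carbon. One bond forms, C4-C3.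

The forecaster reasoned that the main cost would be the partial loss of the ring's delocalisation. It thought that cost would be smaller for this sulfur ring than for a benzene ring. The forecaster expected the unpaired electron on C1 to be stabilised by the sulfur lone pairs and delocalised into the aryl ring. It reasoned that a mildly nucleophilic methyl radical would get a small polar benefit from the electron-poor ring. The forecaster judged C4 a less favourable site than the ring carbons next to sulfur because the nitro group could not take up the spin from there. The forecaster reasoned from simple methyl additions to alkenes and arenes to reach its barrier. It expected a clearly exothermic step with an early transition state and a long forming C4-C3 bond.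

Now the calculation's side. One note for later: the zero is the isolated molecules, with gas-phase electronic energy. The source of both energies and geometries is OrbMol v2 (a neural network potential).

This step has a barrier that comes to 7.5 kcal/mol. The blind forecast of 7.0 kcal/mol for the barrier ended up 0.5 kcal/mol too low. Next comes a reaction energy that comes to -22.9 kcal/mol between the isolated, relaxed molecules of the two sides. The barrier comes from a single starting conformer.

Then the geometry around C4. The reactant shows C1-C4 of length 1.37 Å at the path's start and a C4-C5 distance of 1.41 Å at the reactant end of the path. The product has C4-C3 at 1.54 Å at the end of the path, a C1-C4 distance of 1.51 Å at the end of the path and a C4-C5 distance of 1.50 Å in the path's last minimum. Between those two pictures stands the transition state, with C1-C4 measuring 1.40 Å in the transition state and a C4-C5 distance of 1.43 Å at the saddle point. The same picture has a C4-C3 distance of 2.23 Å at the saddle point. The forecast of 2.30 Å for C4-C3 lay 0.07 Å too long. The potential aims to copy ωB97M-V in def2-TZVPD. To match DFT on similar steps, the energy of the separated reactants was raised by four tenths of a kcal/mol.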